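`C[C:7]1=[C:1](N)C[C:3](=O)[O:9]1`

C3-C1 has to be made and C3-O9 has to be broken in `C[C:7]1=[C:1](N)C[C:3](=O)[O:9]1>>C[C:7](=[O:9])[C:1]1(N)C[C:3]1=O`. A carbon-carbon bond forms, a carbon-oxygen bond breaks, a carbon-oxygen single bond becomes a double bond and a carbon-carbon double bond becomes a single bond: this pattern the step shares with the other members of its class, steps that start from one molecule, all from a public data set, all recomputed alike. The class takes in which changing bonds share an atom and leaves out all else in a structure; in size the members go up to 10 non-hydrogen atoms. The reactant is a five-membered cyclic ester. Its ring runs from C7 to C1, on to a methylene carbon, on to C3 and through O9 back to C7. C3 is the carbonyl carbon of the ester and carries a doubly bonded oxygen beside its ring oxygen O9. C7 and C1 are the two ends of the ring's carbon-carbon double bond: C7 bears a methyl group and O9, and C1 bears an amino group. C3-O9 breaks and the ester ring opens. C7-O9 rises to a double bond, and C7-C1 drops to a single bond. At the saddle point the reacting atoms C1, C3, O9 and C7 form a ring of four atoms. The product is a cyclopropanone: its new three-membered ring holds C1, C3 and the methylene carbon, C3 is now a ketone carbon, and C1 bears the amino group and an acetyl group built from C7 and O9. Barriers from the minimum at the reactant end of the path, in electronic energy, in the gas phase, on geometries optimised at B3LYP-D3(BJ)/def2-SVP. +0.9 kcal/mol: by so much this step's barrier moves from B3LYP-D3(BJ)/def2-SVP, 54.6 kcal/mol, to ωB97M-V/def2-TZVP, 55.5 kcal/mol. The 82 steps of its class computed alike show +1.4 kcal/mol in the median for that change, eight of ten between -0.2 kcal/mol and +2.8 kcal/mol: this step lies inside that span. The class's median move, +1.4 kcal/mol, is smaller than the allowance, so it is the allowance that counts; what carries over to a next step computed alike is the barrier at B3LYP-D3(BJ)/def2-SVP plus the class's median, with an allowance of 1.6 kcal/mol, as an estimate of the barrier at ωB97M-V/def2-TZVP: the sum lay that near in eight of ten or more of the steps counted. This step's own barriers, 54.6 kcal/mol at B3LYP-D3(BJ)/def2-SVP and 55.5 kcal/mol at ωB97M-V/def2-TZVP, differ by 0.9 kcal/mol; the class's median added gives a sum of 56.0 kcal/mol, 0.5 kcal/mol away: within the allowance. This step belongs to the 82 steps counted.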